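How does the azimine join the alkyne, and how high is the barrier on the way?

Begin with the ring of atoms in which the bonds change, five of them, and find them by their labels in the reaction as drawn: `C/[N:4]=[N+:3](\C)[N-:1]C(=O)C(F)(F)F.FC(F)[C:9]#[CH:8]>>C[N:4]1[N:3](C)[N:1](C(=O)C(F)(F)F)[CH:8]=[C:9]1C(F)F`. As drawn, from left to right, this step is a 1,3-dipolar cycloaddition of an azimine to an alkyne.

Take the left-hand molecule atom by atom. Three nitrogens stand in a row: N4, N3, N1. N4 carries a methyl group and is joined to N3 by a double bond. N3 carries the second methyl group and the formal positive charge. N1 carries the formal negative charge and the trifluoroacetyl group. The right-hand molecule is a terminal alkyne: C8 carries the hydrogen, C9 carries the difluoromethyl group, and a triple bond joins the two carbons.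

Now compare the two sides of the arrow. The product as drawn holds a five-membered ring and has no formal charges. Two bonds form, N4-C9 and N1-C8. N4-N3 drops to a single bond, and C9-C8 drops to a double bond. The difluoromethyl group stays on C9, and the trifluoroacetyl group stays on N1.

That leaves four questions open. Where on the path does the transition state lie? How high is it? Do N4-C9 and N1-C8 change together or one after the other? And in how many stages does the path run?

Let us settle what the numbers mean. The level is B3LYP-D3(BJ)/def2-SVP in the gas phase and the energies are given in electronic energy, unless something else is named; a barrier is counted from the complex of the two partners. The bond orders are of Wiberg's kind, in the IAO basis and the charges are IAO charges.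

Now walk along the path, keeping your eye on the two gaps that have to close. Take them at the opening of the stretch. At 1% of the stretch of the path in which the bonds change the electronic energy at B3LYP-D3(BJ)/def2-SVP in the gas phase is 6.8 kcal/mol above the complex of the two partners, with N4-C9 at 2.67 Å (bond order 0.06), N1-C8 at 2.55 Å (0.06).

Next comes the top of the climb. The transition state lies at 43% of the stretch of the path in which the bonds change, and judged by how far the bond changes have come, the transition state is early.

How high is this saddle point? The climb to it comes out as a 14.4 kcal/mol barrier in electronic energy above the complex of the two partners at B3LYP-D3(BJ)/def2-SVP in the gas phase. Beside it stands a 16.5 kcal/mol barrier in electronic energy above the complex of the two partners at ωB97M-V/def2-TZVP//B3LYP-D3(BJ)/def2-SVP in the gas phase.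

Now take the two new bonds one at a time, and ask where each stands on the stretch. N4-C9 reaches half of its change at 59% of the stretch of the path in which the bonds change. N1-C8 reaches half of its change at 55% of that stretch.

And the number of stages? The path runs in one stage.

Then go to the other side of the saddle point and look at the same two bonds once more, now near the close of the stretch. At 98% of the stretch of the path in which the bonds change the electronic energy at B3LYP-D3(BJ)/def2-SVP in the gas phase is 30.1 kcal/mol below the complex of the two partners, with N4-C9 at 1.48 Å (bond order 1.04), N1-C8 at 1.49 Å (0.96).

Note that the point at 98% of that stretch is not the path's end: its energy stands 21.4 kcal/mol above the minimum at the product end of the path. The step as a whole has a reaction energy in electronic energy between the minima at the two ends of the path at B3LYP-D3(BJ)/def2-SVP in the gas phase that comes to -51.5 kcal/mol.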